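The first reaction is `C=[C:5]=[C:9](O)[C:11]1(C)O[CH2:8]1>>C=[C:5]1[C:9](O)=[C:11](C)O[CH2:8]1`, and the second reaction is `CC([CH:4]=[O:7])[CH:13](O)[OH:2]>>CC([CH2:4][OH:7])[C:13](O)=[O:2]`. Each product is an isomer of its reactant: the same atoms stand on both sides of the arrow, and what differs is how they are connected. Neither drawing carries a formal charge. In the first reaction a carbon framework is rebuilt, with one ring given up and another made; in the second reaction the carbon chain stays as it is, and two hydrogens move from one end of the molecule to the other.

What goes into the first reaction is a molecule of six carbons and two oxygens that carries an allene at one end and an epoxide at the other. The allene runs from a terminal methylene carbon through C5 to C9, with a double bond on each side of C5. C9 bears a hydroxyl group and is joined by a single bond to C11. C11 carries a methyl group and is a member of the epoxide, a ring of three atoms closed by the ring oxygen and the methylene carbon C8. Four bonds change. C8-C5 forms, a new bond from the epoxide methylene to the middle carbon of the allene. C11-C8 breaks, so the epoxide opens at its carbon-carbon bond, and the ring oxygen keeps both of its bonds, to C11 and to C8. C11-C9 rises to a double bond, and C9-C5 drops to a single bond. Read along the chain, C8 has left C11 and arrived on C5, two atoms along. At the saddle point the reacting atoms C5, C9, C11 and C8 form a ring of four atoms. The product holds a ring of five atoms: C5, C9, C11, the oxygen and C8. Inside the ring a double bond joins C9 to C11; the hydroxyl group stays on C9, the methyl group stays on C11, and the hydroxyl-bearing carbon is now an enol carbon. The terminal methylene stays doubly bonded to C5, and that double bond now lies outside the ring. The allene and the epoxide are both gone at the end, and a ring with an enol and an exocyclic methylene stands in their place. Every hydrogen ends on the atom that held it at the start. All barriers here stand at ωB97M-V/def2-TZVP on geometries from B3LYP-D3(BJ)/def2-SVP in the gas phase; each barrier is counted from the minimum at the reactant end of the path. A frequency calculation at B3LYP-D3(BJ)/def2-SVP gives the zero-point and thermal terms; the temperature is 298.15 K. The first reaction's barrier in kcal/mol: electronic energy 52.4; with zero-point energy 50.5; enthalpy 50.4; free energy (harmonic, 1 atm) 50.9; free energy (low modes after Grimme, 1 M) 50.6.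

The second reaction begins from a molecule of four carbons and three oxygens. A carbon bearing a methyl group and a hydrogen links its two ends. One end is an aldehyde, with C4 doubly bonded to O7. The other end is a geminal diol: C13 holds two hydroxyl groups and the hydrogen H13, and one of the hydroxyl groups is the O2-H2 unit. Six bonds change. C13-H13 breaks and C4-H13 forms, so H13 passes from carbon to carbon. O2-H2 breaks and O7-H2 forms, so H2 passes from oxygen to oxygen. C13-O2 rises to a double bond, and C4-O7 drops to a single bond. At the saddle point the reacting atoms C4, O7, H2, O2, C13 and H13 form a ring of six atoms. The product is a carboxylic acid at the end where the diol stood and a primary alcohol at the end where the aldehyde stood. The methyl-bearing carbon and the second hydroxyl group of the diol stand outside the list of changing bonds, and the four carbons remain linked as they were. For the second reaction, in kcal/mol: 52.0 in electronic energy, 48.1 with zero-point energy, 47.4 as an enthalpy, 48.9 as a free energy (harmonic, 1 atm), 48.8 as a free energy (low modes after Grimme, 1 M).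

Both drawings have one molecule on the left of the arrow and one on the right. From 1 atm to 1 M neither free-energy barrier moves: in each reaction one species becomes one saddle point. The low modes' treatment after Grimme moves the first reaction's barrier by -0.3 and the second's by -0.1 kcal/mol in the last step, apart from the standard state.

In the first reaction one bond forms and one breaks, and in the second reaction two form and two break. Each has one bond that rises to a double bond and one that drops to a single bond. Rings appear in the first reaction alone, at both ends of the arrow; the second reaction is open-chain throughout. The ring of reacting atoms has four members in one and six in the other. Neither oxygen of the first reaction changes its bonds. In the second reaction O2 and O7 both change theirs. A further contrast in the drawings concerns hydrogen: in the second reaction a hydrogen is among the atoms whose bonds form or break, in the first reaction none is; both start from one molecule and end as one; the two are paired because their electronic barriers lie within 5.0 kcal/mol, their heavy atoms within three, they share no molecule and are not of one class. In electronic energy the two barriers lie within 1.0 kcal/mol of each other; in free energy (low modes after Grimme, 1 M) the first reaction's is the higher by 1.8 kcal/mol. Step by step, the first reaction's barrier less the second's changes by +2.0 with zero-point energy, by +0.6 on the way to enthalpy, by -1.0 on the way to free energy and by -0.2 kcal/mol in the last step: together +1.4 kcal/mol, from +0.4 kcal/mol in electronic energy to +1.8 kcal/mol in free energy (low modes after Grimme, 1 M); a plus raises the first reaction's barrier against the second's. No other step moves the gap as far as zero-point energy does; among pairs of this kind (a hydrogen at the changing bonds in one reaction alone; both from one molecule to one) drawn as this one is, computed alike, in which one step leads at all, it is that step in 74 of every 100; what zero-point energy gives, the step to free energy takes back in part. With zero-point energy the second reaction's barrier changes by -3.9 and the first reaction's by -1.9 kcal/mol: the lower step, by 2.0 kcal/mol, is the second reaction's.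

In the second reaction as drawn, C13-H13 sits at the diol end of the chain, on the carbon that also holds both hydroxyl groups. The first reaction has eight modes above 2,500 cm-1 in the reactant and eight at the saddle point; the second has eight and six; in both the first count equals the number of bonds to hydrogen atoms; the second reaction has two such modes fewer at its saddle point and two bonds to hydrogen that break, C13-H13 and O2-H2; the first reaction has none fewer and none that breaks. Taking the allene and epoxide of the first reaction and the diol and aldehyde of the second, the calculation sorts the stretches of bonds to hydrogen from everything else: the modes above 2,500 cm-1 move the first reaction's barrier by 0.0 and the second's by -9.4 kcal/mol: the second reaction's part is the lower by 9.4 kcal/mol; all other modes together move the first's by -1.9 and the second's by +5.5 kcal/mol. In the present pair, the hydrogens that change partners, H2 and H13, stand in the second reaction alone: the zero-point step is the lower where a hydrogen is among the atoms whose bonds form or break, as in 79 of 100 pairs of this kind; here every pair of the kind is counted, whichever step leads, and only the two zero-point steps are compared. The modes above 2,500 cm-1 are the stretches of the bonds to hydrogen; in the second reaction the two bonds to hydrogen that break have no such stretch at the saddle point, and these stretches' zero-point energy comes off the barrier; of the 9.4 kcal/mol that the modes above 2,500 cm-1 put between the two zero-point steps, all other modes together take back 7.4 kcal/mol.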